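The groups on and next to the reacting atoms can be read straight off the drawn reaction, `C[S@:8](=[O:5])[C@:4](C)(c1ccc(C(F)(F)F)cc1)[CH3:9]>>C[S:8][OH:5].C[C:4](c1ccc(C(F)(F)F)cc1)=[CH2:9]`. As drawn, from left to right, this step is a sulfoxide syn elimination.

On the left stands one molecule, `C[S@](=O)C(C)(C)c1ccc(C(F)(F)F)cc1`. Its sulfur, S8, carries a methyl group and the oxygen O5, and the third bond from S8 goes to C4, with the configuration at S8 fixed in the drawing. C4 holds no hydrogen: besides S8 it bears a phenyl ring with a trifluoromethyl group para to C4, and two methyl carbons, one of them C9, which holds H9 among its three hydrogens. In the reactant O5 and C9 lie three bonds apart, along the chain through S8 and C4.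

On the right stand two molecules. In the small one, `C[S:8][OH:5]`, O5 carries the former H9 and is joined to S8 by a single bond, where the reactant is drawn with a double bond between sulfur and oxygen. S8 has two neighbours here and three on the left. In the other, `[CH2:9]=[C:4](C)c1ccc(C(F)(F)F)cc1`, C9 has become a methylene end with two hydrogens, and C4 has three neighbours in place of four.

One new bond forms, H9-O5. Two bonds break, H9-C9 and C4-S8. C9-C4 rises to a double bond.

The geometries, the harmonic frequencies and the energies all come from one level, B3LYP-D3(BJ)/def2-SVP in the gas phase; throughout this class one molecule becomes two; both reaction energies are differences between the separate, relaxed molecules of the two sides, product side less reactant side; 298.15 K, every species an ideal gas at 1 atm. This step's reaction energy is 12.3 kcal/mol in electronic energy and -3.2 kcal/mol in free energy: a correction of -15.5 kcal/mol. One molecule ends as two, so vibration has turned into free motion: the entropy term alone comes to -13.7 kcal/mol; beside the entropy term stands -1.8 kcal/mol of zero-point energy and thermal enthalpy. Taking every class together, over 8,144 computed steps in which one molecule becomes two, none larger than 24 non-hydrogen atoms, -15.1 kcal/mol is the median correction, and from -17.1 kcal/mol to -13.3 kcal/mol lie four in five; so a step of no known class is estimated by its electronic reaction energy less 15.1 kcal/mol, with 2.0 kcal/mol as the margin. The margin is too narrow for some kinds of splitting, though, which take off about 18 kcal/mol. Among 93 counted steps of this class the median correction is -15.5 kcal/mol; -17.1 kcal/mol to -14.4 kcal/mol holds four in five; the step told here stands inside that range. To estimate the reaction energy in free energy of a further step of this class, take 15.5 kcal/mol off its electronic reaction energy and allow 1.6 kcal/mol, that range's farthest reach from its median; the margins told here describe the correction's spread, not the reaction energy's accuracy. This step by the coarser rule: -2.8 kcal/mol, against -3.2 kcal/mol from the calculation, a gap of 0.4 kcal/mol, inside that rule's margin of 2.0 kcal/mol. The class's rule on this step: 12.3 kcal/mol less 15.5 kcal/mol gives -3.2 kcal/mol, which is the computed value to the tenth; on this step the class's rule is the closer of the two. On the same geometries the more reliable ωB97M-V/def2-TZVP gives this step an electronic reaction energy of +18.2 kcal/mol. In free energy that makes +2.7 kcal/mol, which is uphill, not downhill.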